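The bonds at stake in `c1coc([C:7]2=[CH:5][CH2:6][CH2:4]2)c1>>c1coc([C:7]([CH:5]=[CH2:6])=[CH2:4])c1` are C4-C6, which has to be broken, and C4-C7, C5-C6 and C7-C5, each of which has to change between single and double. The step drawn here, read from left to right, is an electrocyclic ring opening of a cyclobutene.

In the reactant `[CH:5]1=[C:7](c2ccco2)[CH2:4][CH2:6]1`, the four-membered ring runs from C7 to C5 to C6 to C4 and back to C7. C7 and C5 share the ring's double bond, while C5-C6, C4-C6 and C4-C7 are drawn as single bonds. C7 bears a furan ring, attached through the furan carbon next to the oxygen, and carries no hydrogen. C5 bears one hydrogen, and C6 and C4 are methylene carbons with two hydrogens each. The furan ring therefore stands on one end of the ring double bond, at the atom that is also bonded to C4. C4 and C6 are the two saturated ring atoms, and the bond between them is the ring bond opposite the double bond.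

C4-C6 breaks, and it is the one bond lost outright. No bond forms between atoms that are unbonded in the reactant: the other three changes fall on pairs of atoms already joined. C4-C7 rises to a double bond. C5-C6 rises to a double bond. C7-C5 drops to a single bond. Every hydrogen stays on its carbon, and the furan ring and its link to C7 are the same on both sides, so reactant and product are isomers. The product `[CH2:6]=[CH:5][C:7](=[CH2:4])c1ccco1` is an open-chain diene: C4 and C6 are now terminal methylene ends, and C7 carries the furan ring at an inner position of the chain.

Gas phase, electronic energies, barriers from the reactant at its lowest located minimum; the geometries come from B3LYP-D3(BJ)/def2-SVP. 37.5 kcal/mol at M06-2X/def2-TZVP, 37.5 kcal/mol at ωB97M-V/def2-TZVP: this step's barrier moves by 0.0 kcal/mol between the two. For that change the class's median is +0.3 kcal/mol over 208 steps computed alike; eight of ten lie between 0.0 kcal/mol and +0.9 kcal/mol; this step lies at the lower edge of that span. Between M06-2X/def2-TZVP and ωB97M-V/def2-TZVP the class's median move is small, +0.3 kcal/mol: on a next step of this class computed alike it is the allowance that counts: 0.6 kcal/mol around the barrier at M06-2X/def2-TZVP with the median added, as in eight of ten or more of these steps. This step's own sum, 37.8 kcal/mol, misses its barrier at ωB97M-V/def2-TZVP by 0.3 kcal/mol: within the allowance.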